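How high is the barrier of this step, and what exactly does that number mean?

Let us begin with the drawing: `C/[N:4]=[N+:6](\C)[N-:3]c1ccc(Br)cc1.FC(F)(F)[C:8]#[CH:1]>>C[N:4]1[N:6](C)[N:3](c2ccc(Br)cc2)[CH:1]=[C:8]1C(F)(F)F`. N3 carries the bromine-bearing aryl ring, N4 and N6 each carry a methyl group, C8 carries the trifluoromethyl group, and C1 carries a hydrogen. The step drawn here, read from left to right, is a 1,3-dipolar cycloaddition of an azimine to an alkyne. N4-C8 and N3-C1 are the new bonds, and N4-N6 drops to a single bond. The triple bond C8-C1 is drawn as a double bond in the product. At the transition state the reacting atoms form a ring of five atoms.

Here is a blind forecast to test against. The forecaster reasoned that a dipole of three nitrogens with a negative charge on the aryl-bearing nitrogen had a high-lying filled orbital. It thought that the trifluoromethyl group lowered the empty orbital of the alkyne and made C1 the electrophilic carbon for N3 to attack. So good a match should have faced a barrier typical of a well-matched alkyne cycloaddition. The forecaster reasoned that two new nitrogen-carbon bonds would replace one alkyne pi bond and the delocalised pi system of the dipole. It judged that two adjacent weak nitrogen-nitrogen single bonds in the ring would cost something. The step was still expected to run strongly downhill.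

Now to what the number means. What follows is electronic energy at ωB97M-V/def2-TZVP on geometries from B3LYP-D3(BJ)/def2-SVP in the gas phase wherever nothing else is named, with each barrier counted from the separated molecules. In the calculation, the barrier in electronic energy above the separated molecules in the gas phase, always with the saddle point and the minima on both sides as optimised at B3LYP-D3(BJ)/def2-SVP, comes to 7.2 kcal/mol at B3LYP-D3(BJ)/def2-SVP, 12.1 kcal/mol at M06-2X/def2-TZVP, 14.2 kcal/mol at ωB97X-D/def2-TZVP and 10.9 kcal/mol at ωB97M-V/def2-TZVP. On the climb itself, the blind forecast of 13.0 kcal/mol for the barrier in electronic energy above the separated molecules at ωB97M-V/def2-TZVP//B3LYP-D3(BJ)/def2-SVP in the gas phase lies 2.1 kcal/mol over the calculated value.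

Set against the geometry's own level, in electronic energy in the gas phase, the change from B3LYP-D3(BJ)/def2-SVP to M06-2X/def2-TZVP//B3LYP-D3(BJ)/def2-SVP raises the barrier, counted from the separated molecules, by 4.9 kcal/mol. Likewise, in electronic energy in the gas phase, the change from B3LYP-D3(BJ)/def2-SVP to ωB97X-D/def2-TZVP//B3LYP-D3(BJ)/def2-SVP raises the barrier, counted from the separated molecules, by 7.0 kcal/mol.

The continuum models come last. Going from the gas phase to a conductor-like polarizable continuum model of acetonitrile at B3LYP-D3(BJ)/def2-SVP, in electronic energy, raises the barrier, counted from the separated molecules, by 2.6 kcal/mol. Next, going from the gas phase to the SMD (solvation model based on density) continuum model of acetonitrile at B3LYP-D3(BJ)/def2-SVP, in electronic energy, raises the barrier, counted from the separated molecules, by 1.8 kcal/mol. Then, going from the gas phase to a conductor-like polarizable continuum model of toluene at B3LYP-D3(BJ)/def2-SVP, in electronic energy, raises the barrier, counted from the separated molecules, by 1.4 kcal/mol. Finally, going from the gas phase to the SMD (solvation model based on density) continuum model of toluene at B3LYP-D3(BJ)/def2-SVP, in electronic energy, moves the barrier, counted from the separated molecules, by 0.6 kcal/mol, which counts as about the same.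

Where does the step lead? The path ends with a reaction energy of -49.2 kcal/mol in electronic energy between the minima at the two ends of the path at ωB97M-V/def2-TZVP//B3LYP-D3(BJ)/def2-SVP in the gas phase. The geometry's own level gives a reaction energy of -46.7 kcal/mol in electronic energy between the minima at the two ends of the path at B3LYP-D3(BJ)/def2-SVP in the gas phase. The two sides as separate molecules show a reaction energy of -63.1 kcal/mol in electronic energy between the separate, relaxed molecules of the two sides at ωB97M-V/def2-TZVP//B3LYP-D3(BJ)/def2-SVP in the gas phase. The blind forecast of -47.0 kcal/mol for the reaction energy in electronic energy between the separate, relaxed molecules of the two sides at ωB97M-V/def2-TZVP//B3LYP-D3(BJ)/def2-SVP in the gas phase lies 16.1 kcal/mol over the calculated value.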